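Note to self, reading the groups off `CC[C:5]#[N+:8][N-:7]C.CCC[C:1]#[N:2]>>CCC[c:1]1[n:7](C)[n:8][c:5](CC)[n:2]1`: on the nitrile imine an ethyl group sits on C5 and a methyl group on N7, and on the nitrile a propyl group sits on C1. As drawn, from left to right, this step is a 1,3-dipolar cycloaddition of a nitrile imine to a nitrile. In `CC[C:5]#[N+:8][N-:7]C` the reacting chain runs C5, N8, N7: C5 is triple-bonded to N8, N8 carries the formal plus charge and N7 the formal minus charge. `CCC[C:1]#[N:2]` has the triple bond N2-C1 and no formal charges. Two bonds form: C5-N2 joins the carbon end of the chain to the nitrile nitrogen, and N7-C1 joins the nitrogen end of the chain to the nitrile carbon. The triple bonds C5-N8 and N2-C1 each end up as double bonds when the product is drawn with alternating bonds. What is new in `CCC[c:1]1[n:2][c:5](CC)[n:8][n:7]1C` is a neutral five-membered triazole ring, in which C5 bears the ethyl group, C1 the propyl group and N7 the methyl group. Geometries from B3LYP-D3(BJ)/def2-SVP; on them electronic energies in the gas phase, barriers from the separated molecules. This step's barrier reads 9.0 kcal/mol at M06-2X/def2-TZVP and 6.8 kcal/mol at ωB97M-V/def2-TZVP, a move by -2.2 kcal/mol. Its class, 39 steps computed alike, has a median of -2.0 kcal/mol for that change, with eight of ten from -2.3 kcal/mol to -1.3 kcal/mol: this step lies inside that span. What carries over to a next step computed alike is the barrier at M06-2X/def2-TZVP plus the class's median, with an allowance of 0.7 kcal/mol, as an estimate of the barrier at ωB97M-V/def2-TZVP: the sum lay that near in eight of ten or more of the steps counted. If nothing is added, this step's barrier at M06-2X/def2-TZVP is 2.2 kcal/mol off the one at ωB97M-V/def2-TZVP; adding the median gives 7.0 kcal/mol and leaves 0.2 kcal/mol: within the allowance. This step is itself among the 39 steps counted.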